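The reacting atoms carry an alkene carbon, two carbonyl groups and a nitrogen with one hydrogen, as the drawn reaction displays: `C=[C:5](C)[C:6](=O)[NH:7][C:2](=O)O>>C=[C:5](C)[C:2](=O)O.O=[C:6]=[NH:7]`. In this step a carbon-carbon bond forms, a carbon-carbon bond breaks, a carbon-nitrogen bond breaks and a carbon-nitrogen single bond becomes a double bond; the steps of its class, steps that start from one molecule, taken from two public data sets and computed anew, all share this pattern of bonds between the same elements. For the class it counts which bonds change and which of them share an atom, nothing else in the molecule; no member has more than 10 non-hydrogen atoms.

The reactant is one open chain. C5 is an alkene carbon: it carries a methylene end through its double bond, a methyl group, and a single bond to C6. C6 is a carbonyl carbon, joined by a single bond to N7. N7 bears one hydrogen and links C6 to C2. C2 is a second carbonyl carbon, and it also bears a hydroxyl group. Two molecules come from this one chain. The C6-C5 bond breaks, the N7-C2 bond breaks, and the C2-C5 bond forms, while N7-C6 rises to a double bond. At the saddle point the reacting atoms C5, C6, N7 and C2 form a ring of four atoms. The new C2-C5 bond makes methacrylic acid, in which C5 bears a carboxylic acid group. The other product is isocyanic acid, in which C6 bears its oxygen and a double bond to N7, and N7 bears the hydrogen.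

The geometries come from B3LYP-D3(BJ)/def2-SVP; the barriers, electronic energies in the gas phase, count from the minimum at the reactant end of the path. At B3LYP-D3(BJ)/def2-SVP this step's barrier is 81.3 kcal/mol, at ωB97M-V/def2-TZVP 82.0 kcal/mol: a move by +0.7 kcal/mol. Its class, 162 steps computed alike, has a median of +2.0 kcal/mol for that change, with eight of ten from -2.4 kcal/mol to +4.5 kcal/mol: this step lies inside that span. Here the allowance outweighs the class's median move, +2.0 kcal/mol; for a next step of this class computed alike, add the class's median to its barrier at B3LYP-D3(BJ)/def2-SVP and allow 4.4 kcal/mol either way for the barrier at ωB97M-V/def2-TZVP: in the class itself that held for eight of ten or more of the steps. This step's own barriers, 81.3 kcal/mol at B3LYP-D3(BJ)/def2-SVP and 82.0 kcal/mol at ωB97M-V/def2-TZVP, differ by 0.7 kcal/mol; once the median is added the distance is 1.3 kcal/mol (the sum: 83.3 kcal/mol): within the allowance; for this one step adding the median widens the miss. The 162 steps counted include this step.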